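`C[C:9](C[C:5](O)=[O:4])=[C:7]=O`

Look with me at a ring of four atoms: C9, C7, O4 and C5. Every bond that changes in this step lies in that ring. Here is the starting molecule with its labels, `C[C:9](C[C:5](O)=[O:4])=[C:7]=O`, and here is what it turns into, `C[C@@:9]12C[C@:5]1(O)[O:4][C:7]2=O`.

What do you read off the reactant? C9 carries a methyl group and a methylene group, and it is double-bonded to C7, which in turn is double-bonded to an oxygen atom. The methylene group leads on to C5, the carbon of the carboxylic acid group. C5 holds a hydroxyl group and is double-bonded to O4. So C9 and C5 are linked through one carbon atom only, and the chain is open.

Now the product. The bond C5-C9 forms, and with the methylene carbon it closes a ring of three carbons. The bond C7-O4 forms as well. With it you get a ring of four atoms, the one we began with, fused to the small ring along C5-C9. As drawn, C9-C7 drops to a single bond. Likewise C5-O4 drops to a single bond. C7 keeps its double bond to the outer oxygen, and C5 keeps its hydroxyl group.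

That leaves you with questions that the drawing alone cannot answer. How high is the barrier? Where on the path does the transition state lie? And where do the two new bonds stand as you walk from one end to the other?

Two conventions, and then we walk. For the energies, energies are given in electronic energy at B3LYP-D3(BJ)/def2-SVP in the gas phase, unless something else is named, and a barrier is counted from the minimum at the reactant end of the path. For the bonds, the bond orders are of Wiberg's kind, in the IAO basis.

Start on the reactant side and keep your eye on the two pairs of atoms that are to be joined, C5 with C9 and C7 with O4. How close are they, and what has it cost? The calculation gives a point to look at: 26% into the stretch of the path in which the bonds change, the electronic energy at B3LYP-D3(BJ)/def2-SVP in the gas phase stands at 30.1 kcal/mol above the minimum at the reactant end of the path; C5-C9 is 2.10 Å long (bond order 0.11), C7-O4 is 1.86 Å long (0.30).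

Where is the top? According to the calculation, the transition state lies at 53% of the stretch of the path in which the bonds change. How does that rank? Judged by how far the bond changes have come, the transition state is central. Is there any resting place on the way? The calculation says that the path has a single stage.

How high is that top, then? The calculation gives a 40.1 kcal/mol barrier in electronic energy above the minimum at the reactant end of the path at B3LYP-D3(BJ)/def2-SVP in the gas phase. On the same geometries, a second treatment of the energy gives a 39.4 kcal/mol barrier in electronic energy above the minimum at the reactant end of the path at ωB97M-V/def2-TZVP//B3LYP-D3(BJ)/def2-SVP in the gas phase.

You can also ask of each new bond where on the path its midpoint lies. For the carbon-oxygen closure, C7-O4 reaches half of its change at 41% of the stretch of the path in which the bonds change. For the carbon-carbon closure, C5-C9 reaches half of its change at 54% of that stretch.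

Now step over to the product side and look at the same two pairs of atoms once again, at their distances, their bond orders and the energy. In the calculation, 74% into the stretch of the path in which the bonds change, the electronic energy at B3LYP-D3(BJ)/def2-SVP in the gas phase stands at 37.0 kcal/mol above the minimum at the reactant end of the path; C5-C9 is 1.68 Å long (bond order 0.71), C7-O4 is 1.43 Å long (0.88).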